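Study notes, for my own later use. I begin at the reactant end of the path, with every bond still where the drawing puts it: `C[C@:6](Oc1ccccc1)([CH2:1][CH:3]=[CH2:9])[CH:7]=[CH2:8]>>C/[C:6](Oc1ccccc1)=[CH:7]/[CH2:8][CH2:9][CH:3]=[CH2:1]`. C6 is the centre to read. It carries a methyl group, a phenoxy group through its oxygen, a vinyl group made of C7 and C8, and an allyl group that runs from C1 through C3 to C9. Walk the chain from C8 through C7, C6, C1 and C3 to C9 and you count six carbons, with a double bond at each end. The phenoxy group and the methyl group stay on C6 on both sides of the arrow. As drawn, from left to right, this step is a Cope rearrangement.

Now set the two sides of the drawing against each other. C9-C8 forms, a new bond that joins the two terminal methylene carbons of the chain. C1-C6 breaks, and the allyl group leaves C6 as a substituent. C9-C3 drops to a single bond, and C7-C8 drops to a single bond as well. C3-C1 rises to a double bond, and C6-C7 rises to a double bond. The drawn product has one alkene at the open end of its chain, between C1 and C3, and a second one between C6 and C7, with the methyl and phenoxy groups on C6.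

Conventions for everything that comes next, said once. Here the level is B3LYP-D3(BJ)/def2-SVP in the gas phase, energies are told in electronic energy and a barrier is measured from the minimum at the reactant end of the path, save where something else is named. The bond orders are of Wiberg's kind, in the IAO basis.

The atoms to look at along the path are C8 and C9, then C1 and C6. The point at 3% of the stretch of the path in which the bonds change has an electronic energy at B3LYP-D3(BJ)/def2-SVP in the gas phase of 17.1 kcal/mol above the minimum at the reactant end of the path, with 2.68 Å for C9-C8 (bond order 0.03), 1.71 Å for C1-C6 (0.87).

Where does the transition state lie? 48% of the stretch of the path in which the bonds change lies before the transition state. Judged by how far the bond changes have come at the transition state, 48% on average (under 40% early, over 60% late), the transition state is central; the per cent of the stretch says where it lies on the way, which is another measure. At the transition state the reacting atoms form a ring of six atoms, in a boat shape.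

How high is the climb? In the calculation it comes out as a barrier of 35.2 kcal/mol in electronic energy above the minimum at the reactant end of the path at B3LYP-D3(BJ)/def2-SVP in the gas phase. Beside it stands a barrier of 43.7 kcal/mol in electronic energy above the minimum at the reactant end of the path at ωB97M-V/def2-TZVP//B3LYP-D3(BJ)/def2-SVP in the gas phase. The path has a single stage.

Which lengths and bond orders do C9-C8 and C1-C6 have in the middle of the stretch? The point at 50% of the stretch of the path in which the bonds change has an electronic energy at B3LYP-D3(BJ)/def2-SVP in the gas phase of 35.2 kcal/mol above the minimum at the reactant end of the path, with 2.29 Å for C9-C8 (bond order 0.36), 2.25 Å for C1-C6 (0.36).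

From the point at 50% of that stretch the energy has 42.0 kcal/mol yet to fall to the minimum at the product end of the path. The calculation gives a reaction energy of -6.8 kcal/mol in electronic energy between the minima at the two ends of the path at B3LYP-D3(BJ)/def2-SVP in the gas phase.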